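`O=[C:5]([OH:7])[CH:6]1CC[C:4]1=[O:9]`

What does this ring acid do when it gives off carbon dioxide, and how do I read the barrier of that step?

Start with what the drawing shows: a carboxylic acid group sits on C6 and a ketone carbonyl sits next to it at C4, both carbons belonging to one four-membered ring: `O=[C:5]([OH:7])[CH:6]1CC[C:4]1=[O:9]>>C1C[CH:6]=[C:4]1[OH:9].O=[C:5]=[O:7]`.

A class here gathers steps in which the same bonds change; in this step a hydrogen-oxygen bond forms, a carbon-carbon bond breaks, a hydrogen-oxygen bond breaks, a carbon-carbon single bond becomes a double bond, a carbon-oxygen single bond becomes a double bond and a carbon-oxygen double bond becomes a single bond; its fellow members are steps that start from one molecule, from two public data sets, recomputed here. The class takes in which changing bonds share an atom and leaves out all else in a structure; in size the members go up to 10 non-hydrogen atoms.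

Now take the reactant piece by piece. Its ring holds C6, C4 and two methylene groups. C6 bears one hydrogen, the acid carbon C5 and one of the ring methylene groups, along with its bond to C4. C5 carries a doubly bonded oxygen with no label and the hydroxyl oxygen O7, which holds H7. C4 carries the carbonyl oxygen O9 and the other ring methylene group.

In the step, O7-H7 breaks and O9-H7 forms, which hands H7 from the acid oxygen to the ketone oxygen. C6-C5 breaks as well, and that separates the acid carbon from the ring. C5-O7 rises to a double bond, C6-C4 rises to a double bond, and C4-O9 drops to a single bond. At the saddle point the reacting atoms H7, O7, C5, C6, C4 and O9 form a ring of six atoms.

What is new in the products: `[OH:9][C:4]1=[CH:6]CC1` is an enol, its four-membered ring now holding a double bond and C4 a hydroxyl group, and `O=C=O` is carbon dioxide.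

In this class one molecule passes through the saddle point; level, geometries and harmonic frequencies: B3LYP-D3(BJ)/def2-SVP; an ideal gas, 298.15 K, 1 atm; barriers count from the minimum at the reactant end of the path. Three terms lead from the electronic barrier to the free energy of activation: zero-point energy, thermal enthalpy, and minus the temperature times the entropy, each as a change. In free energy the barrier of this step reads 24.5 kcal/mol, in electronic energy 25.9 kcal/mol: they differ by the correction, -1.4 kcal/mol. 31 steps counted for the class: a median correction of -3.6 kcal/mol, four in five between -4.3 kcal/mol and -1.4 kcal/mol; this step's correction lies at the upper end of that range. With 3.6 kcal/mol taken off, the electronic barrier met the barrier in free energy within 2.2 kcal/mol in at least four of five counted steps; the same serves for a further step of the class. For this step the median correction gives 22.3 kcal/mol, the computed barrier 24.5 kcal/mol: a gap of 2.2 kcal/mol, inside the margin.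

How often such an estimate holds was counted on some computed cases of the class; for further cases it may hold less often.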